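`c1c(ccc(c1)-c1c[c:5](cnc1)[C:3]([NH:1][c:2]1c(Cl)cccc1C)=[O:4])C`

You asked how this amide turns, and the answer begins at the rings: a central pyridine ring holds a methyl-bearing benzene ring through a single bond, and an amide group sits on another carbon of the pyridine, with one ring carbon between those positions. The amide nitrogen carries a further benzene ring, which has a methyl group and a chlorine atom on the carbons flanking C2. Here is the molecule: `c1c(ccc(c1)-c1c[c:5](cnc1)[C:3]([NH:1][c:2]1c(Cl)cccc1C)=[O:4])C`.

Read the labels next. C5 of the pyridine ring is bonded to the carbonyl carbon C3, C3 holds O4 and N1, and N1 holds H1 and the ring carbon C2. The step is a rotation about the bond from carbon to nitrogen of an N-aryl amide. As C3-N1 turns, the pyridine ring and O4 stay together on the carbon end, while H1 and the whole chloro-methyl ring swing on the nitrogen end.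

A neural network potential named OrbMol v2 supplied both geometries and energies. The drawing leaves several things open. Which atom faces O4 at each end of the path? Does any other bond turn along with C3-N1? Does C3-N1 keep its length? What becomes of the shape at N1? Do the other bonds at C3 respond? What does the passage cost in energy?

Take the sides and torsions first. C2 and H1 trade places: C2 is on the side of O4 at the outset, H1 at the finish. N1-C2 turns as well on the way. The torsion angle O4-C3-N1-C2 passes from about -5° through -75° at the top to about -160°. The torsion O4-C3-N1-H1 reads 52° at the top, against about -160° at the outset and about 0° at the finish. At the top C2 and H1 straddle the carbonyl plane and lean toward O4.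

Now read the central bond and the nitrogen. At the outset C3-N1 is 1.37 Å, at the top 1.45 Å, at the finish 1.37 Å. At the top the total of the bond angles around N1 comes to about 340°; it is 355° at the outset and 357° at the finish. The potential was built to copy ωB97M-V/def2-TZVPD. The neighbours of C3 come next. C3-O4 stands at 1.20 Å at the top, against 1.21 Å at the outset and 1.21 Å at the finish. C3-C5 passes from 1.50 Å at the outset to 1.49 Å at the top and to 1.50 Å at the finish.

The energies come last. Gas-phase electronic energy is meant, counted from the starting form. The passage costs a barrier of 15.5 kcal/mol. A single initial conformer stands behind the barrier. Counted from the start, the final form is 2.4 kcal/mol higher. The same saddle point gives a barrier of 13.1 kcal/mol for the way back. Just one of the two paths over the top was calculated.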